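I start with the frontier orbitals of the two molecules in this reaction: `[CH:1]#[N+:6][CH2-:9].C1CC[C:2](=[O:8])C1>>C1CC[C:2]2(C1)[CH:1]=[N:6][CH2:9][O:8]2`. Here partner A is `[CH:1]#[N+:6][CH2-:9]`, which bears C1, N6 and C9, and partner B is `[O:8]=[C:2]1CCCC1`, which bears C2 and O8. For partner A the calculation places the HOMO of partner A at -5.8 eV at B3LYP-D3(BJ)/def2-SVP, along with the LUMO of partner A at -0.5 eV at B3LYP-D3(BJ)/def2-SVP. Partner B has the HOMO of partner B at -6.6 eV at B3LYP-D3(BJ)/def2-SVP and the LUMO of partner B at -0.6 eV at B3LYP-D3(BJ)/def2-SVP. Which way do electrons move between them, from partner A into partner B or the other way round? The gap from the HOMO of partner A to the LUMO of partner B at B3LYP-D3(BJ)/def2-SVP, 5.2 eV, is smaller than the gap from the HOMO of partner B to the LUMO of partner A at B3LYP-D3(BJ)/def2-SVP, 6.2 eV.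

As drawn, from left to right, this step is a 1,3-dipolar cycloaddition of a nitrile ylide to a carbonyl group.

Now the drawing itself. C1 carries one hydrogen and a triple bond to N6, which has the formal plus charge; C9 is a methylene end with the formal minus charge. On the other side, C2 is the carbonyl carbon, double-bonded to O8 and held in a five-membered ring, with a ring methylene group on each side. Only hydrogens sit on C1 and C9, and only ring carbons sit next to C2. Two bonds form, C1-C2 and C9-O8. C2-O8 drops to a single bond, and C1-N6 drops to a double bond. The product is drawn with two five-membered rings that share one carbon. How long are the new bonds at the transition state, how far has each come, and what does the climb cost?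

In the optimised structure the new bonds measure 2.11 Å for C1-C2 and 2.30 Å for C9-O8 at the transition state. The finished product has a C1-C2 distance of 1.51 Å at the product end of the path and a C9-O8 distance of 1.42 Å. To measure how far each bond has come, note that bond orders are Wiberg bond orders in the IAO basis and charges are IAO charges, at B3LYP-D3(BJ)/def2-SVP. C1-C2 stands at 39% of its change in bond order at the transition state, and C9-O8 stands at 21% of its change in bond order. The bond order of C9-O8 at the transition state, 0.20, is smaller than that of C1-C2, 0.38. On average the two forming bonds stand at 30% of their change in bond order at the transition state, with a synchronicity of 0.70 at the transition state. What of the bonds already in place? The structure holds a C2-O8 bond order of 1.57 at the transition state and an N6-C9 bond order of 1.56. The path has a single stage, and the transition state is early.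

Which partner gives up electrons on the way there? Partner A has given up 0.25 e of charge at the transition state, and partner B has taken up 0.25 e of charge at the transition state. O8 has -0.41 e on O8 at the reactant end of the path and then -0.50 e on O8 at the transition state.

What does it cost to bend each partner into shape? What follows is electronic energy at ωB97M-V/def2-TZVP on geometries from B3LYP-D3(BJ)/def2-SVP in the gas phase wherever nothing else is named, with each barrier counted from the complex of the two partners. Partner A needs 13.7 kcal/mol of electronic energy to distort partner A into its transition-state shape at B3LYP-D3(BJ)/def2-SVP in the gas phase. Partner B needs 11.0 kcal/mol of electronic energy to distort partner B into its transition-state shape at B3LYP-D3(BJ)/def2-SVP in the gas phase. Against that cost stands an electronic interaction energy of -18.8 kcal/mol between the two distorted partners at the transition state at B3LYP-D3(BJ)/def2-SVP in the gas phase. The 13.7 kcal/mol of electronic energy to distort partner A, the 11.0 kcal/mol of electronic energy to distort partner B and the electronic interaction energy of -18.8 kcal/mol between them add up to the barrier of 5.9 kcal/mol in electronic energy above the separated molecules at B3LYP-D3(BJ)/def2-SVP in the gas phase.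

How high is the climb from the complex of the two partners? The calculation gives a barrier of 13.2 kcal/mol in electronic energy above the complex of the two partners at ωB97M-V/def2-TZVP//B3LYP-D3(BJ)/def2-SVP in the gas phase. Where does the step end? Past the transition state, the calculation arrives at a reaction energy in electronic energy between the minima at the two ends of the path at ωB97M-V/def2-TZVP//B3LYP-D3(BJ)/def2-SVP in the gas phase that comes to -50.5 kcal/mol.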